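In the drawn step `ClC(Cl)(Cl)[C:2]([O:6][C@@H:4](c1ccc(Br)cc1)[CH:3]=[CH2:1])=[NH:9]>>ClC(Cl)(Cl)[C:2](=[O:6])[NH:9][CH2:1]/[CH:3]=[CH:4]\c1ccc(Br)cc1`, a trichloromethyl group sits on C2 and a para-bromophenyl ring sits on C4; these are the two substituents at the reacting atoms that are neither hydrogen nor part of the reacting chain.

As drawn, from left to right, this step is a [3,3]-sigmatropic rearrangement of an allylic imidate to an amide (the Overman type).

The reactant is a trichloroacetimidate. Its carbon C2 is double-bonded to N9, which carries one hydrogen, and single-bonded to O6. O6 is joined to C4, a stereocentre that bears one hydrogen, the aryl ring and a vinyl group, whose inner carbon is C3 and whose methylene end is C1. The reacting atoms form an open chain of six in this molecule, running N9, C2, O6, C4, C3, C1.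

The product is a trichloroacetamide. Its nitrogen N9 bears one hydrogen and an allylic chain that ends in the aryl ring at C4. The alkene in that chain is drawn cis, with the methylene carbon C1 and the aryl ring on the same side, and C4 is no longer a stereocentre.

Between the two sides, N9-C1 forms as a new bond that joins the two ends of the chain, and O6-C4 breaks. C2-O6 rises to a double bond, and N9-C2 drops to a single bond. C4-C3 rises to a double bond, and C3-C1 drops to a single bond.

Reaction energies are differences between the reactant and the product, each at its lowest located minimum; only the level of the energy changes: the geometries are those of B3LYP-D3(BJ)/def2-SVP; electronic energies in the gas phase are used throughout.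

At B3LYP-D3(BJ)/def2-SVP this step's reaction energy is -22.7 kcal/mol; at ωB97M-V/def2-TZVP it is -18.1 kcal/mol, a shift of +4.6 kcal/mol.

Within the class, over 279 counted steps, shifts run from +0.6 kcal/mol to +4.7 kcal/mol in eight cases of ten, with a median of +2.6 kcal/mol; this step, one of those counted, lies inside that span.

As to a further step of the class, the estimate of the reaction energy at ωB97M-V/def2-TZVP is the value at B3LYP-D3(BJ)/def2-SVP plus 2.6 kcal/mol, with a margin of 2.1 kcal/mol, that span's farthest reach from its median; what the margin covers is the shift's spread among the counted steps, not the error of either level.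

This step by the rule: -22.7 kcal/mol plus 2.6 kcal/mol comes to -20.1 kcal/mol; the calculation at ωB97M-V/def2-TZVP has -18.1 kcal/mol, 2.0 kcal/mol away, inside the margin.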